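Where, between the open chain and the closed ring, does the transition state of this step lie? The step as drawn is `CC/[N:7]=[C:3](\C)[CH-:4][N+:8]#[C:2]c1ccc(Br)cc1>>CC[n:7]1[c:3](C)[cH:4][n:8][c:2]1-c1ccc(Br)cc1`. As drawn, from left to right, this step is a ring closure of a C-imidoyl nitrile ylide to an imidazole.

Begin with the left side, atom by atom. N7 carries the ethyl group and is joined by a double bond to C3. C3 carries a methyl group and is bonded to C4, which holds one hydrogen and the formal negative charge. C4 is bonded to N8, which holds the formal positive charge, and N8 is joined by a triple bond to C2. C2 carries the bromophenyl group. The two ends of this chain are N7 and C2, and C2-N7 forms in this step. The product holds a five-membered ring. As drawn, no bond breaks outright, yet the bonds along the chain have to be rewritten: C3-N7 drops to a single bond and C4-C3 rises to a double bond, while C2-N8 goes from triple in the reactant to double in the product.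

What has to be known, then? How far apart are the two chain ends at the saddle point? How much bonding exists between them there? Has the rewriting along the chain begun? And what does the passage cost?

Distance comes first. The optimised saddle point has C2-N7 measuring 2.76 Å at the transition state, against C2-N7 measuring 1.39 Å at the product end of the path. Distance alone leaves the bonding open. Here by bond order is meant the Wiberg bond order in the IAO basis, by charge the IAO charge, at B3LYP-D3(BJ)/def2-SVP. The saddle point shows C2-N7 with a bond order of 0.12 at the transition state, and C2-N7 has covered 4% of the way to its product bond order. What of the bonds along the chain? The same structure has C4-C3 with a bond order of 1.17, C2-N8 with a bond order of 2.21 and C3-N7 with a bond order of 1.70.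

Do the two chain ends carry a changed charge on the way to that point? The open chain has C2 with a charge of 0.04 e at the reactant end of the path and N7 with a charge of -0.34 e. Next come C2 with a charge of 0.18 e at the transition state and N7 with a charge of -0.37 e. That settles the opening question: the transition state is early.

Now the cost, and a sceptic asks how much it depends on the method. The level is ωB97M-V/def2-TZVP//B3LYP-D3(BJ)/def2-SVP in the gas phase, the energies are given in electronic energy and a barrier is counted from the minimum at the reactant end of the path, unless something else is named. Level after level on the same structures (the saddle point and the minima on both sides, from B3LYP-D3(BJ)/def2-SVP), the barrier in electronic energy above the minimum at the reactant end of the path in the gas phase reads 1.8 kcal/mol at B3LYP-D3(BJ)/def2-SVP, 1.9 kcal/mol at B3LYP-D3(BJ)/def2-TZVP, 1.3 kcal/mol at PBE0-D3(BJ)/def2-SVP, 2.5 kcal/mol at ωB97X-D/def2-SVP and 2.9 kcal/mol at ωB97M-V/def2-TZVP. Does a continuum medium move the barrier? The barrier, counted from the reactant at its lowest located minimum, moves by 0.9 kcal/mol on the way from the gas phase into the SMD (solvation model based on density) continuum model of acetonitrile, at B3LYP-D3(BJ)/def2-SVP, in electronic energy: the two values count as about the same. And where does the step end? The closed ring lies at a -66.7 kcal/mol reaction energy at ωB97M-V/def2-TZVP//B3LYP-D3(BJ)/def2-SVP in the gas phase, in electronic energy, between the minima at the two ends of the path.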